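`C[C@H:5]1[CH:7]=[C:2](c2ncco2)[CH2:1][C:3]1=[O:9]`

Student: Which bonds change when this ketone loses carbon monoxide, and what barrier does it face?

Tutor: Start with the groups that flank the carbonyl carbon C3 in the drawing: `C[C@H:5]1[CH:7]=[C:2](c2ncco2)[CH2:1][C:3]1=[O:9]>>C/[CH:5]=[CH:7]\[C:2](c1ncco1)=[CH2:1].[C-:3]#[O+:9]`. As drawn, from left to right, this step is a cheletropic loss of carbon monoxide from a cyclic ketone to a diene.

The reactant is a five-membered ring of C1, C2, C3, C5 and C7. C3 carries O9 as a carbonyl group and has two ring neighbours. One neighbour, C5, bears a methyl group and a hydrogen and is a stereocentre; the other, C1, is a methylene group. C5 is bonded to C7, which carries one hydrogen and is double-bonded to C2. C2 bears an oxazole ring, joined through the ring carbon that lies between nitrogen and oxygen, and is bonded to C1. Two bonds break: C5-C3 and C1-C3. C3 leaves with O9 as carbon monoxide, drawn with a triple bond and with formal charges on both atoms. In the diene, C5-C7 rises to a double bond, C2-C1 rises to a double bond, and C7-C2 drops to a single bond. C1 is now a methylene end, and the methyl group on C5 and C2 stand cis across C5-C7.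

Each barrier stands above the reactant at its lowest located minimum; barriers are told in electronic energy, at B3LYP-D3(BJ)/def2-SVP; every structure stays as optimised in the gas phase; a solvent model changes the energy alone. This step's barrier stands at 58.7 kcal/mol in a conductor-like polarizable continuum model of acetonitrile and at 60.1 kcal/mol in the SMD (solvation model based on density) continuum model of acetonitrile; that makes a shift of +1.4 kcal/mol. Among the steps counted for the class, 453 in all, this change of model moves the barrier by +1.3 kcal/mol in the median; +1.0 kcal/mol to +2.1 kcal/mol covers eight of ten steps; this step, itself counted, lies within that span. Where a further step of this class comes in, the barrier in the conductor-like model of acetonitrile plus 1.3 kcal/mol serves as the estimate of the one in the SMD model of acetonitrile; that estimate has a margin of 0.8 kcal/mol (so far does the span reach from its median); the margin tells how well the one model's barrier can stand in for the other's, nothing on either model's accuracy; the margin of this class is larger than half of its median shift (0.8 kcal/mol against 1.3 kcal/mol): in eight of ten counted steps the barrier shifts the same way, by +1.0 kcal/mol at one end and +2.1 kcal/mol at the other. On the present step 58.7 kcal/mol plus 1.3 kcal/mol comes out at 60.0 kcal/mol; the barrier computed in the SMD model of acetonitrile is 60.1 kcal/mol, a distance of 0.1 kcal/mol, inside the margin; with nothing added the gap would be 1.4 kcal/mol.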